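`O=[N+]([O-])c1cccc([C:7]2=[C:3](Cl)[CH2:4][O:8][C:6](=O)[CH2:5]2)c1>>O=[C:6]=[O:8].O=[N+]([O-])c1cccc([C:7](=[CH2:5])[C:3](Cl)=[CH2:4])c1`

`CO[C:7]1=[C:3](Cl)[CH2:4][O:8][C:6](=O)[CH2:5]1>>CO[C:7]([C:3](Cl)=[CH2:4])=[CH2:5].O=[C:6]=[O:8]`

Taken from left to right as drawn, the one reaction is a retro-hetero-Diels-Alder loss of carbon dioxide from a 3,6-dihydro-2-pyranone to a diene and so is the other.

The single change between the two structures is the group on C7: a 3-nitrophenyl group in the 3-nitrophenyl member, a methoxy group in the methoxy member. On the left-hand side of each reaction stands one molecule, a six-membered ring with one oxygen atom in it and a carbonyl group on the carbon beside that oxygen. Its ring atoms run C7, C3, C4, O8, C6, C5 and back to C7, with chlorine on C3 and methylene groups at C4 and C5. On the right-hand side stand two molecules: carbon dioxide, which holds C6 and O8, and an open-chain diene, whose carbon chain runs C5, C7, C3, C4. In both reactions C5-C6 and C4-O8 are gone on the right-hand side, and the ring with them. C5-C7 and C3-C4 each rise to a double bond, O8-C6 rises to a double bond, and C7-C3 drops to a single bond. No bond appears between atoms that are unbonded on the left-hand side. On both sides the changed group is bonded to C7, itself an atom whose bonds change through C5-C7 and C7-C3. C7 belongs to neither broken bond and stands next to C5, one end of C5-C6. In the methoxy member the group's oxygen atom is bonded to C7 and its methyl group stands further off. In the 3-nitrophenyl member a benzene-ring carbon is bonded to C7 and the nitro group stands further off, at the meta position of that ring.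

What is compared throughout is the reaction energy at B3LYP-D3(BJ)/def2-SVP in the gas phase; reactants and products keep the structures optimised at B3LYP-D3(BJ)/def2-SVP, where their harmonic frequencies are computed as well; either member's reaction energy is a difference between the separate, relaxed molecules of the two sides: right-hand side less left-hand side; a difference of 1.0 kcal/mol or less is too close to call; above that, the lower reaction energy is the more negative or less positive one; the conditions behind a free energy are an ideal gas at 1 atm for each molecule, and 298.15 K; two product molecules have more free motion than the one reactant had, and only the free energy counts that gain of entropy.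

The 3-nitrophenyl member has a reaction energy of 3.0 kcal/mol in electronic energy, the methoxy member one of -1.4 kcal/mol; the two differ by 4.4 kcal/mol, with the methoxy member the lower.

In free energy the 3-nitrophenyl member shows a reaction energy of -11.7 kcal/mol, the methoxy member one of -15.6 kcal/mol; the two differ by 3.9 kcal/mol, with the methoxy member the lower.

On paper, the methoxy member's reaction forwards and the 3-nitrophenyl member's backwards add up to an exchange, whose energy is the methoxy member's reaction energy less the 3-nitrophenyl member's.

Between electronic energy and free energy the shifts in reaction energy are -14.7 kcal/mol for the 3-nitrophenyl member, -14.2 kcal/mol for the methoxy member; that takes the difference from -4.4 kcal/mol to -3.9 kcal/mol: a change of 0.5 kcal/mol.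

From 247 reactions of this class 300 pairs were formed and counted: one reaction energy shifts by 14.4 kcal/mol and a pair's difference by 0.5 kcal/mol (median sizes); in eight pairs out of ten the difference changes by 1.2 kcal/mol at most; for the 215 pairs that can be ranked in electronic energy, the ranking in free energy is the same in 176, reversed in 1 and too close to call in 38; that count includes this pair.

On a further pair from this class, carry the difference in electronic energy over unchanged; eight times out of ten the difference in free energy lies within 1.2 kcal/mol of that; the ranking is kept in 176 of 215 ranked pairs; one reaction energy alone shifts by 14.4 kcal/mol in the median, at least double the 0.5 kcal/mol of a difference; the 1.2 kcal/mol reflects how the differences scatter, not how accurate the harmonic treatment is.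

Carried over unchanged, this pair's difference would be off by 0.5 kcal/mol, within the 1.2 kcal/mol allowed; the ranking is the same both times: the methoxy member lies lower in electronic energy and in free energy.

How often such an estimate holds was counted on some computed cases of the class; for further cases it may hold less often.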